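`FC(F)[C:7]1=[CH:3][C:5](=[O:4])[C:9](=[O:2])[O:8]1>>FC(F)[C:7]([CH:3]=[C:5]=[O:4])=[O:8].[C-:9]#[O+:2]`

`Clc1ccccc1[C:7]1=[CH:3][C:5](=[O:4])[C:9](=[O:2])[O:8]1>>Clc1ccccc1[C:7]([CH:3]=[C:5]=[O:4])=[O:8].[C-:9]#[O+:2]`

As drawn, from left to right, either reaction is a loss of carbon monoxide from a furan-2,3-dione to an alpha-oxoketene.

What stays the same in the difluoromethyl member and the 2-chlorophenyl member is the ring: five-membered, with four carbons and one oxygen. Going round it, O8 is bonded to C9 and C7, C7 has a double bond to C3, C3 is bonded to C5, and C5 is bonded to C9, which closes the ring. C5 carries the carbonyl oxygen O4 and C9 carries the carbonyl oxygen O2. In both members two ring bonds break, O8-C9 and C9-C5, and no bond forms between atoms that were apart. C9 departs with O2 still on it as carbon monoxide. C9-O2 rises to a triple bond, and in the open chain that remains, O8-C7 rises to a double bond, C3-C7 drops to a single bond and C5-C3 rises to a double bond. That chain is the second product: a ketone at C7, with C3, C5 and O4 as the ketene end. The one group that is changed stands on C7: a difluoromethyl group in one member, a 2-chlorophenyl group in the other. C7 keeps all its neighbours and sits next to O8, the atom that loses its bond to C9. The group stays on C7 in the product.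

Both members' barriers are counted from the reactant at its lowest located minimum; the barriers are told in electronic energy, all of them at B3LYP-D3(BJ)/def2-SVP; no structure is optimised anew in the solvent model: the geometries are the gas-phase ones; no lower barrier is named where the two lie within 1.0 kcal/mol.

In the gas phase the calculation gives 23.9 kcal/mol for the difluoromethyl member and 29.3 kcal/mol for the 2-chlorophenyl member, a gap of 5.4 kcal/mol with the difluoromethyl member as the lower.

In a conductor-like polarizable continuum model of toluene, the difluoromethyl member has a barrier of 25.4 kcal/mol and the 2-chlorophenyl member one of 30.9 kcal/mol; the gap is 5.5 kcal/mol, and the lower barrier is the difluoromethyl member's.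

From the gas phase to the conductor-like model of toluene the difluoromethyl member's barrier moves by +1.5 kcal/mol and the 2-chlorophenyl member's by +1.6 kcal/mol; the gap between the two, counted as the 2-chlorophenyl member's barrier less the difluoromethyl member's, changes from +5.4 kcal/mol to +5.5 kcal/mol, by 0.1 kcal/mol.

With 345 pairs of 238 reactions of this class counted, the same change of medium moves a barrier by 1.6 kcal/mol in the median and a pair's gap by 0.2 kcal/mol, sizes without sign; eight of ten gaps move by 0.5 kcal/mol or less; the order that is called in the gas phase, in 196 pairs, stands in the conductor-like model of toluene in 185, is turned round in none and is too close to call in 11; this pair is one of those counted.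

With a further pair of the class in view, take the gap in the gas phase as the estimate of the gap in the conductor-like model of toluene, usually to within 0.5 kcal/mol; against a gap's 0.2 kcal/mol, a barrier's own median move is 1.6 kcal/mol: twice as much or more; how true the continuum model is lies outside these numbers.

Worked on this pair: a move of 0.1 kcal/mol, within the 0.5 kcal/mol that eight of ten keep; and the order stands: the lower barrier is the difluoromethyl member's in the gas phase and in the conductor-like model of toluene.

How often such an estimate holds was counted on some computed cases of the class; for further cases it may hold less often.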